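`CC[C@@:8]1(c2ccccc2F)[CH2:9][C:2](=O)[O:7]1>>CC[C:8](c1ccccc1F)=[CH2:9].O=[C:2]=[O:7]`

`CC[C@@:8]1(C2CC2)[CH2:9][C:2](=O)[O:7]1>>CC[C:8](C1CC1)=[CH2:9].O=[C:2]=[O:7]`

The two reactions shown share their class: either one, taken from left to right as drawn, is a loss of carbon dioxide from a beta-lactone ([2+2] cycloreversion to an alkene).

The single change between the two structures lies on C8: the 2-fluorophenyl member carries a 2-fluorophenyl group there, the cyclopropyl member a cyclopropyl group. The left-hand side of each reaction is one molecule, and that molecule contains a four-membered ring. Going round this ring, C8 is bonded to C9, C9 to C2, C2 to O7, and O7 back to C8. The right-hand side of each reaction is two molecules, an alkene and carbon dioxide. The alkene holds C8 and C9; the carbon dioxide holds C2 and O7. For both members the same bonds change. C9-C2 breaks and C8-O7 breaks, which opens the ring and separates the two products. C9-C8 rises to a double bond, and O7-C2 rises to a double bond. The changed group is attached directly to C8, an atom whose bonds change, and it stays on that atom on each side: on the left-hand side C8 is a ring atom, on the right-hand side an alkene carbon. The fluorine of the 2-fluorophenyl group is bonded to the phenyl ring carbon next to the one attached to C8.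

The four reaction energies are electronic energies, computed for the gas phase; for both members the reaction energy is taken between the separate, relaxed molecules of the two sides, right-hand side less left-hand side; at neither level is a structure relaxed again: reactants and products stand as optimised at B3LYP-D3(BJ)/def2-SVP; two reaction energies within 1.0 kcal/mol of each other are too close to call; otherwise the more negative one is named as the lower.

At M06-2X/def2-TZVP the reaction energy of the 2-fluorophenyl member is -6.9 kcal/mol and that of the cyclopropyl member -5.5 kcal/mol; the two differ by 1.4 kcal/mol, with the 2-fluorophenyl member the lower.

Taken at ωB97M-V/def2-TZVP, the reaction energy is -5.0 kcal/mol in the 2-fluorophenyl member's case and -3.9 kcal/mol in the cyclopropyl member's: the 2-fluorophenyl member is lower in reaction energy by 1.1 kcal/mol.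

Run the cyclopropyl member's reaction forwards and the 2-fluorophenyl member's backwards, on paper: the energy of that exchange is the cyclopropyl member's reaction energy less the 2-fluorophenyl member's.

The 2-fluorophenyl member's reaction energy shifts by +1.9 kcal/mol between M06-2X/def2-TZVP and ωB97M-V/def2-TZVP; the cyclopropyl member's shifts by +1.6 kcal/mol; the difference between the two changes by 0.3 kcal/mol, from +1.4 kcal/mol to +1.1 kcal/mol.

Within the class (196 counted pairs from 106 reactions), a reaction energy shifts by 1.7 kcal/mol in the median, a difference by 0.3 kcal/mol (sizes only); eight in ten differences change by 0.5 kcal/mol at most; of 140 pairs with a lower member at M06-2X/def2-TZVP, that member is still the lower at ωB97M-V/def2-TZVP in 137, the other one in none, and the call is too close in 3; this pair was itself counted for the class.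

For one more pair from the class, the difference at M06-2X/def2-TZVP is kept as the estimate at ωB97M-V/def2-TZVP, with 0.5 kcal/mol either way covering eight cases out of ten; the ranking is kept in 137 of 140 ranked pairs; for a single reaction energy the median shift is 1.7 kcal/mol: at least twice a difference's 0.3 kcal/mol; the 0.5 kcal/mol reflects how the differences scatter, not how accurate either level is.

Carried over unchanged, this pair's difference would be off by 0.3 kcal/mol, within the 0.5 kcal/mol allowed; the 2-fluorophenyl member stays the lower member, at M06-2X/def2-TZVP and at ωB97M-V/def2-TZVP.

How often such an estimate holds was counted on some computed cases of the class; for further cases it may hold less often.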